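The step as drawn: `CCOc1cccc([C:7]#[N+:8][S-:5])c1.C[CH:1]=[CH2:4]>>CCOc1cccc([C:7]2=[N:8][S:5][CH2:4][C@@H:1]2C)c1`. On the left, C7 carries a benzene ring with an ethoxy group meta to it, and its other neighbour is N8, which bears S5. In the second molecule, C1 carries a methyl group and C4 is a bare methylene end. The step drawn here, read from left to right, is a 1,3-dipolar cycloaddition of a nitrile sulfide to an alkene. Partner A is `CCOc1cccc([C:7]#[N+:8][S-:5])c1`, which bears S5, C7 and N8, and partner B is `[CH2:4]=[CH:1]C`, which bears C1 and C4.

What must change? Two bonds must form, C7-C1 and S5-C4. C1-C4 drops to a single bond. C7-N8 is drawn triple in partner A and double in the product. The product holds a five-membered ring.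

Before asking how far each bond gets, a yardstick is needed: the charges are IAO charges and the bond orders are of Wiberg's kind, in the IAO basis, at B3LYP-D3(BJ)/def2-SVP.

What could be said from the drawing alone? The forecaster reasoned that a weakly stabilised, high-energy dipole with a small frontier gap would add readily to the alkene. The forecaster argued that carbon-carbon bond formation was the better-matched interaction at the harder carbon terminus. It expected C7-C1 to be further along than S5-C4. It reasoned that S5-C4 would be the longer of the two because carbon-sulfur bonds were intrinsically longer.

Those claims need testing, beginning with geometry. Where do the reacting atoms stand at the saddle point? The optimised structure has C7-C1 at 2.27 Å and S5-C4 at 2.71 Å at the transition state. The forecast of 2.25 Å for C7-C1 was 0.02 Å too short, which counts as a hit. At the sulfur end, the forecast of 2.55 Å for S5-C4 was 0.16 Å too short. For scale, the finished ring has C7-C1 at 1.53 Å at the product end of the path and S5-C4 at 1.85 Å.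

Lengths of different bonds cannot be compared directly, so how far has each bond come? The forming bonds show a C7-C1 bond order of 0.28 at the transition state and an S5-C4 bond order of 0.27, and the drawn multiple bonds show a C7-N8 bond order of 2.11 and a C1-C4 bond order of 1.65. C7-C1 stands at 29% of its change in bond order, and S5-C4 stands at 27% of its change in bond order. The blind forecast that C7-C1 would be further along than S5-C4 at the transition state stays open: the calculation does not settle it. This is an early transition state. Along the path the bonds change in one stage.

How high is the climb? What follows is electronic energy at M06-2X/def2-TZVP on geometries from B3LYP-D3(BJ)/def2-SVP in the gas phase wherever nothing else is named, with each barrier counted from the complex of the two partners. The calculation arrives at a barrier of 17.0 kcal/mol in electronic energy above the complex of the two partners at M06-2X/def2-TZVP//B3LYP-D3(BJ)/def2-SVP in the gas phase. The blind forecast of 12.0 kcal/mol for the barrier in electronic energy above the complex of the two partners at M06-2X/def2-TZVP//B3LYP-D3(BJ)/def2-SVP in the gas phase was 5.0 kcal/mol too low.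

Which partner pays for the bending? The electronic distortion energy of partner A at B3LYP-D3(BJ)/def2-SVP in the gas phase, 16.6 kcal/mol, is larger than that of partner B, 5.6 kcal/mol. Set against that cost stands an electronic interaction energy of -15.0 kcal/mol between the two distorted partners at the transition state at B3LYP-D3(BJ)/def2-SVP in the gas phase.

Which way do the electrons go? On the frontier orbitals, the gap from the HOMO of partner B to the LUMO of partner A at B3LYP-D3(BJ)/def2-SVP, 5.2 eV, is smaller than the gap from the HOMO of partner A to the LUMO of partner B at B3LYP-D3(BJ)/def2-SVP, 6.1 eV.

And where does the step end? The path closes with a -41.5 kcal/mol reaction energy in electronic energy between the minima at the two ends of the path at M06-2X/def2-TZVP//B3LYP-D3(BJ)/def2-SVP in the gas phase.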